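The forecaster in this case could see the structures, the bonds that change, the level of theory, the medium and the question asked; it could see no number of the calculation. The reaction is drawn as `C[CH:4]=[N+:9]=[N-:6].C[C:5](CO)=[CH2:3]>>C[C@H:4]1[N:9]=[N:6][CH2:3][C@:5]1(C)CO`. As drawn, from left to right, this step is a 1,3-dipolar cycloaddition of a diazo compound to an alkene. Partner A is `C[CH:4]=[N+:9]=[N-:6]`, which bears C4, N6 and N9, and partner B is `[CH2:3]=[C:5](C)CO`, which bears C3 and C5.

In the drawn structures, C4 bears a methyl group and is bonded to N9, which is bonded to N6. C5 bears a methyl group and a hydroxymethyl group, and C3 is the methylene end of its double bond to C5. Two bonds form, C4-C5 and N6-C3, and the product is a five-membered ring. In the same step C5-C3 drops to a single bond, and so does C4-N9.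

The forecaster reasoned that partner B was only weakly activated. It thought the two groups on C5 would raise the orbital energies of the alkene, which would do little for an interaction between the highest occupied orbital of partner A and the lowest unoccupied orbital of partner B. The methyl group on C4 should help that interaction somewhat, but it should also encumber the very carbon that must bond to C5. The forecaster assumed that joining two separate molecules would add an entropic cost to an electronic barrier, and it concluded that these two parts would give the free-energy barrier. The forecaster expected C4-C5 to be the longer forming bond at the transition state because that contact should be the more encumbered one. It expected N6-C3 to be the shorter because the nitrogen end should meet an unencumbered methylene carbon. The forecaster concluded that the transition state would be early because both distances should stay far from their final values.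

For the energies that come next, unless the sentence names something else, read every energy as free energy (harmonic, 1 M) at ωB97M-V/def2-TZVP on geometries from B3LYP-D3(BJ)/def2-SVP in the gas phase and every barrier as measured from the separated molecules. The electronic account of the climb has three terms. In the calculation, the 18.8 kcal/mol of electronic energy to distort partner A, the 12.3 kcal/mol of electronic energy to distort partner B and the electronic interaction energy of -18.1 kcal/mol between them add up to the barrier of 13.0 kcal/mol in electronic energy above the separated molecules at B3LYP-D3(BJ)/def2-SVP in the gas phase. The electronic distortion energy of partner B at B3LYP-D3(BJ)/def2-SVP in the gas phase, 12.3 kcal/mol, is smaller than that of partner A, 18.8 kcal/mol. In free energy, the calculation arrives at a 29.5 kcal/mol barrier in free energy (harmonic, 1 M) above the separated molecules at ωB97M-V/def2-TZVP//B3LYP-D3(BJ)/def2-SVP in the gas phase. The blind forecast of 29.0 kcal/mol for the barrier in free energy (harmonic, 1 M) above the separated molecules at ωB97M-V/def2-TZVP//B3LYP-D3(BJ)/def2-SVP in the gas phase proved 0.5 kcal/mol too low, which counts as a hit. Across the whole step, the computed balance is a reaction energy that comes to -22.0 kcal/mol in free energy (harmonic, 1 M) between the separate, relaxed molecules of the two sides at ωB97M-V/def2-TZVP//B3LYP-D3(BJ)/def2-SVP in the gas phase.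

The geometry of the saddle point comes next. The optimised structure has C4-C5 at 2.27 Å at the transition state. The forecast of 2.35 Å for C4-C5 proved 0.08 Å too long, which counts as a hit. The contact between nitrogen and the methylene carbon appears as N6-C3 at 2.25 Å. The forecast of 2.20 Å for N6-C3 proved 0.05 Å too short, which counts as a hit. The ring of the product holds C4-C5 at 1.55 Å at the product end of the path and N6-C3 at 1.48 Å.

What remains is the look of the saddle point, and for this question the charges are IAO charges and the bond orders are of Wiberg's kind, in the IAO basis, at B3LYP-D3(BJ)/def2-SVP. The new bonds stand at a C4-C5 bond order of 0.33 at the transition state and an N6-C3 bond order of 0.32. The bonds of the partners stand at a C4-N9 bond order of 1.28, a C5-C3 bond order of 1.55 and an N9-N6 bond order of 2.27. The path runs in one stage, with a synchronicity of 0.96 at the transition state. C4-C5 has covered 35% of the way to its product bond order at the transition state, and N6-C3 has covered 32% of the way to its product bond order. The two forming bonds have made 34% of their change in bond order on average. At the transition state, C4-C5 and N6-C3 are about equally far along. The blind forecast that the transition state would be early holds: the saddle point is early.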